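`C[C@H]1[NH:6][C@H:1]1[CH2:2][CH:3]=O`

In which ring of atoms do the bonds change? The ring of four reacting atoms, N6, C1, C2 and C3, stands at the saddle point of `C[C@H]1[NH:6][C@H:1]1[CH2:2][CH:3]=O>>C[C@@H]([NH:6][CH:3]=O)[CH:1]=[CH2:2]`. In this step, as in every member of its class, a carbon-nitrogen bond forms, a carbon-carbon bond breaks, a carbon-nitrogen bond breaks and a carbon-carbon single bond becomes a double bond; the members are steps that start from one molecule, all from two public data sets and recomputed here. The sorting looks at the changing bonds and at which of them share an atom, at nothing beyond in the molecule; the members hold up to 10 non-hydrogen atoms.

What is the starting molecule? The reactant `C[C@H]1[NH:6][C@H:1]1[CH2:2][CH:3]=O` is an aziridine, a three-membered ring of one nitrogen and two carbons. The nitrogen, N6, bears a hydrogen. One ring carbon bears a methyl group and a hydrogen. The other ring carbon, C1, bears a hydrogen and the methylene carbon C2. C2 is bonded to the aldehyde carbon C3, which carries its oxygen and a hydrogen. The drawing gives both ring carbons a defined configuration.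

Which bonds change between these atoms? N6-C3 forms, joining the ring nitrogen to the aldehyde carbon. C2-C3 breaks, parting the aldehyde carbon from the methylene carbon. N6-C1 breaks, and the aziridine opens. C1-C2 rises to a double bond.

What is new in the product? In `[CH2:2]=[CH:1][C@@H](C)[NH:6][CH:3]=O`, N6 now bears a formyl group, built on C3, and the molecule is a formamide. C1, a stereocentre in the reactant, is now an alkene carbon with one hydrogen, and C2 is the terminal alkene carbon with two hydrogens.

Measured from the minimum at the reactant end of the path, the two barriers share one level, B3LYP-D3(BJ)/def2-SVP, which also gave geometries and harmonic frequencies; the gas counts as ideal, 1 atm, 298.15 K; in this class one molecule passes through the saddle point. A Gibbs free energy of activation adds to the electronic barrier the changes in zero-point energy, thermal enthalpy and, times minus the temperature, entropy. This step's barrier is 46.9 kcal/mol in electronic energy and 46.6 kcal/mol in free energy: a correction of -0.3 kcal/mol. -1.9 kcal/mol is the median correction over 387 of the class's steps, and -3.4 kcal/mol to -0.8 kcal/mol holds four in five of them; the step told here lies over that range. With only the electronic barrier of a further step in hand: take off 1.9 kcal/mol, keep 1.5 kcal/mol as margin; at least four of five counted steps lay inside. The rule's answer for this step is 45.0 kcal/mol, the calculated barrier 46.6 kcal/mol; they part by 1.6 kcal/mol: outside the margin.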